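Two bonds have to be made in `C[C:9]#[N+:2][S-:1].CCO[CH:8]=[C:4](C)C>>CCO[C@@H:8]1[C:9](C)=[N:2][S:1][C:4]1(C)C`, C9-C8 and S1-C4, and two multiple bonds, C9-N2 and C8-C4, each have to give up one of their links. As drawn, from left to right, this step is a 1,3-dipolar cycloaddition of a nitrile sulfide to an alkene.

Start on the left of the arrow. In `C[C:9]#[N+:2][S-:1]` a chain of three heavy atoms carries the chemistry: C9, N2 and S1. C9 bears a methyl group and is joined to N2 by a drawn triple bond. N2 carries a formal positive charge and is joined to S1, which carries a formal negative charge and stands at the end of the chain. The molecule is neutral overall. C9 and S1 are the two ends that take new partners, and N2 takes none.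

The partner is `CCO[CH:8]=[C:4](C)C`, an alkene whose two carbons are clearly different. C8 bears one hydrogen and an ethoxy group, attached through its oxygen. C4 bears two methyl groups and no hydrogen. As drawn, C9 pairs with C8, the carbon with the oxygen on it, and S1 pairs with C4, the carbon with the two methyl groups.

What is new in `CCO[C@@H:8]1[C:9](C)=[N:2][S:1][C:4]1(C)C` is a five-membered ring of three carbons, one nitrogen and one sulfur, closed by C9-C8 and S1-C4. C9-N2 drops to a double bond and C8-C4 drops to a single bond. C8 is now a drawn stereocentre, and the formal charges are gone.

On geometries from B3LYP-D3(BJ)/def2-SVP throughout: electronic energies in the gas phase, with barriers from the separated molecules. From B3LYP-D3(BJ)/def2-SVP to B3LYP-D3(BJ)/def2-TZVP this step's barrier goes from 9.8 kcal/mol to 12.9 kcal/mol: by +3.1 kcal/mol. Among the 453 steps of its class computed alike the median move is +3.0 kcal/mol; between +2.2 kcal/mol and +4.1 kcal/mol lie eight of ten: this step lies inside that span. What to allow for on a next step of this class computed alike: 1.1 kcal/mol around the barrier at B3LYP-D3(BJ)/def2-SVP with the class's median added, as in eight of ten or more of these steps. This step's own sum, 12.8 kcal/mol, misses its barrier at B3LYP-D3(BJ)/def2-TZVP by 0.1 kcal/mol: within the allowance.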